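`CC(C)[C:3](=[O:9])[CH2:4][SiH:7](C)C`

In the reactant the carbonyl carbon C3 carries the oxygen O9 and an isopropyl group, and it is bonded to the methylene carbon C4. C4 in turn holds the silicon Si7, which bears two methyl groups and one hydrogen. The reaction as drawn is `CC(C)[C:3](=[O:9])[CH2:4][SiH:7](C)C>>CC(C)[C:3]([O:9][SiH:7](C)C)=[CH2:4]`. As drawn, from left to right, this step is a 1,3-shift of a silyl group from carbon to oxygen. Si7-O9 forms and Si7-C4 breaks. C3-O9 drops to a single bond, and C4-C3 rises to a double bond.

From these structures one would expect a cyclic transition state with pentacoordinate silicon. The forecaster reasoned that the carbonyl oxygen would be a good nucleophile toward silicon. It expected C3 to stabilise the enolate-like character growing on C4 as the bond to silicon stretched. The forecaster concluded that the forming bond and the breaking bond would change together. It expected a single stage with one transition state and no intermediate. The forecaster judged that the transition state would be central. The forecaster argued that breaking the silicon-carbon bond would have to be paid for before the silicon-oxygen bond was complete. It guessed the height of the barrier from that cost.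

The energies along the path need a reference: barriers are counted from the minimum at the reactant end of the path; unless something else is named they are given in electronic energy, in the gas phase, at B3LYP-D3(BJ)/def2-SVP. For the changes in the bonds, bond orders are Wiberg bond orders in the IAO basis. The bonds to watch from the reactant end are Si7-O9 and Si7-C4. At 2% of the stretch of the path in which the bonds change the electronic energy at B3LYP-D3(BJ)/def2-SVP in the gas phase is 12.2 kcal/mol above the minimum at the reactant end of the path, with Si7-O9 at 2.49 Å (bond order 0.08), Si7-C4 at 1.94 Å (0.81).

Where does the transition state lie? The transition state lies at 56% of the stretch of the path in which the bonds change. For its position by bond order, the blind forecast that the transition state would be central holds: the two forming and breaking bonds have made 54% of their change in bond order at the transition state, on average: by that measure (under 40% early, over 60% late) it is central; where it lies on the way, in per cent of the stretch, is another measure. Now the two bonds, one at a time. Si7-O9 reaches half of its change at 53% of the stretch of the path in which the bonds change, and Si7-C4 reaches half of its change at 53% of that stretch. At the transition state, Si7-C4 and Si7-O9 are about equally far along. As for their sequence, the blind forecast that the two bonds would change together along the path is left without a verdict here. The forecast that the path would run in one stage holds: the path has a single stage.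

How high is the barrier? One answer is a barrier of 29.5 kcal/mol in electronic energy above the minimum at the reactant end of the path at ωB97M-V/def2-TZVP//B3LYP-D3(BJ)/def2-SVP in the gas phase. For the path itself the calculation gives a barrier of 33.4 kcal/mol in electronic energy above the minimum at the reactant end of the path at B3LYP-D3(BJ)/def2-SVP in the gas phase. The blind forecast of 31.0 kcal/mol for the barrier in electronic energy above the minimum at the reactant end of the path at B3LYP-D3(BJ)/def2-SVP in the gas phase came out 2.4 kcal/mol too low.

At the saddle point, the atoms to read are again Si7, O9 and C4. At 56% of the stretch of the path in which the bonds change the electronic energy at B3LYP-D3(BJ)/def2-SVP in the gas phase is 33.4 kcal/mol above the minimum at the reactant end of the path, with Si7-O9 at 1.97 Å (bond order 0.42), Si7-C4 at 2.27 Å (0.38). At 56% of that stretch the path is not yet at its end: the energy there lies 41.6 kcal/mol above the minimum at the product end of the path. The calculation arrives at a -8.2 kcal/mol reaction energy in electronic energy between the minima at the two ends of the path at B3LYP-D3(BJ)/def2-SVP in the gas phase.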